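What can be read off the drawings before any number is asked for? One reactant is carbon monoxide, `[C-:8]#[O+:5]`, with its formal charges on C8 and O5. The other is `C=C[C:6](=C)[NH2:1]`: C6 carries the amino nitrogen N1, a vinyl group and a terminal methylene group. In the product `C=C[C:6](=C)[C:8](=[O:5])[NH2:1]` the carbon C8 stands between C6 and N1 as a carbonyl carbon. So C8-C6 forms, C8-N1 forms and C6-N1 breaks, and the three reacting atoms make a ring of three atoms at the transition state.

What would one expect from that alone? The forecaster reasoned that carbon monoxide is a stable and reluctant partner with no metal, acid or base to help it. It reasoned that the lone pair on nitrogen, conjugated with the diene, reinforces the bond to be broken, so the barrier should be very high. The forecaster thought that the pi system of the vinylic carbon could give some help. On the geometry, the forecaster argued that the nitrogen lone pair would donate into the empty orbital of carbon monoxide. It therefore expected the bond to nitrogen to be fairly short and further along at the saddle point, and it expected the bond from C8 to C6 to be long there.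

The RGD1 data set reports no path followed from this saddle point at a DFT level; it assigned the saddle point to this reaction with a trained classifier. The saddle point and the energies are the set's: electronic energies at B3LYP-D3/TZVP in the gas phase, each side as the set optimised it, each molecule on its own. Ours, at B3LYP-D3(BJ)/def2-SVP on the set's geometries, are the bond orders (Wiberg, IAO basis) and the IAO charges.

How long are the three sides of the ring? The optimised saddle point has C8-C6 at 1.71 Å and C8-N1 at 1.69 Å and C6-N1 at 1.71 Å at the transition state. For the new bond to carbon, the forecast of 1.95 Å for C8-C6 is 0.24 Å longer than the calculated value. The forecast of 1.55 Å for C8-N1 is 0.14 Å shorter than the calculated value and counts as a hit.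

A length alone does not tell how far a bond has changed, and the shares of bond order have to be asked. On the two forming bonds: C8-C6 has made 70% of its change in bond order, and C8-N1 has made 58% of its change in bond order. The breaking bond comes next: C6-N1 has made 45% of its change in bond order. Among these, C8-C6 is further along than C6-N1 at the transition state. As to carbon against nitrogen, the blind forecast that C8-N1 would be further along than C8-C6 at the transition state has the numbers leaning against it: the shares of bond order put C8-C6 ahead, though not by enough on every measure for a firm call. Where does the saddle point stand between the two sides? By the bond orders, the transition state is central.

How high is the climb? The calculation finds a barrier above the separate reactants that comes to 79.4 kcal/mol. On this height, the blind forecast of 88.0 kcal/mol for the barrier lies 8.6 kcal/mol over the calculated value. How do the two sides compare? The amide is reached with a reaction energy that comes to -21.4 kcal/mol. The way back then faces a reverse barrier of 100.8 kcal/mol above the product.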